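The bonds to be made and broken are those of `C[NH:5]C(N)(N)[C:9](=O)[CH3:1]>>C[NH+:5](C(N)(N)[C-:9]=O)[CH3:1]`: C1-N5 forms and C1-C9 breaks. Sorted by what happens to the bonds, this step stands with steps that start from one molecule, from two public data sets, recomputed at one level, in which likewise a carbon-nitrogen bond forms and a carbon-carbon bond breaks. For the class it counts which bonds change and which of them share an atom, nothing else in the molecule; no member has more than 10 non-hydrogen atoms.

The reactant is an open chain and carries no formal charge. At its centre stands a carbon without a label and without hydrogen, bonded to four neighbours: two amino groups, the nitrogen N5 and the carbonyl carbon C9. N5 is a secondary amine nitrogen; beyond that carbon it bears one hydrogen and one methyl group without a label. C9 belongs to an acetyl group: it holds a double bond to oxygen and a single bond to C1, a methyl carbon with three hydrogens. N5 and C9 share no bond, and the unlabelled carbon stands between them, so that N5, that carbon, C9 and C1 form a chain of four atoms in the reactant. The new bond puts a second methyl group on N5, which in the product bears two methyl groups and one hydrogen besides the unlabelled carbon, with a formal positive charge. C9 now has only two neighbours, the oxygen and the unlabelled carbon, and bears a formal negative charge.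

Both barriers count from the minimum at the reactant end of the path, at B3LYP-D3(BJ)/def2-SVP, with geometries and harmonic frequencies of that level, as an ideal gas at 298.15 K and 1 atm; in this class one molecule passes through the saddle point. From electronic to Gibbs free energy a barrier adds three changes: zero-point energy, thermal enthalpy, and entropy times minus the temperature. For this step the calculation gives 92.6 kcal/mol in electronic energy and 90.0 kcal/mol in free energy: its correction is -2.6 kcal/mol. The entropy term alone comes to -0.1 kcal/mol: a single molecule keeps its translation and nearly all its rotation on the way to the saddle point. Counted over 250 of the class's steps, the correction has a median of -2.0 kcal/mol; the middle four fifths reach from -3.3 kcal/mol to -1.3 kcal/mol; the step told here lies inside that range. For a further step of the class: its electronic barrier less 2.0 kcal/mol, margin 1.3 kcal/mol: enough in at least four of five counted steps. What the median correction gives here, 90.6 kcal/mol, misses the computed 90.0 kcal/mol by 0.6 kcal/mol: inside the margin.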